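`Fc1cc(F)cc([CH2:8][OH:3])c1.C[C:2](C(F)(F)F)=[O:7]>>Fc1cc(F)cc([CH:8]=[O:3])c1.C[C@@H:2](C(F)(F)F)[OH:7]`

`COC(OC)[CH2:8][OH:3].C[C:2](C(F)(F)F)=[O:7]>>COC(OC)[CH:8]=[O:3].C[C@H:2](C(F)(F)F)[OH:7]`

Taken from left to right as drawn, the one reaction is an uncatalysed transfer of two hydrogens from an alcohol to a carbonyl group and so is the other.

The 3,5-difluorophenyl member and the dimethoxymethyl member share their ketone on the left-hand side: C2 carries a methyl group and a trifluoromethyl group and is double-bonded to O7. Beside it, each member has an alcohol, with O3 on C8, H3 on O3 and H8 on C8. The right-hand side of each member holds an aldehyde, with C8 and O3 as its carbonyl group, and a secondary alcohol, with O7 on C2; C2 is drawn with opposite handedness in the two members. Two bonds form, H8-C2 and H3-O7, and two break, H8-C8 and O3-H3. C8-O3 rises to a double bond, and C2-O7 drops to a single bond.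

The changed group is the one on C8, and neither the ketone nor the secondary alcohol contains any part of it. In the 3,5-difluorophenyl member it is a benzene ring with a fluorine at each of the two positions meta to C8. In the dimethoxymethyl member it is a carbon bearing one hydrogen and two methoxy groups. On both sides of each member this group is bonded directly to C8, an atom whose bonds change: in the alcohol on the left and in the aldehyde on the right. The fluorines and the methoxy groups stand further off.

The reaction energies compared come from the single level B3LYP-D3(BJ)/def2-SVP, for the gas phase; a reaction energy is, for both members, the difference between the separate, relaxed molecules of the two sides, left-hand side subtracted from right-hand side; which member has the lower, that is the more negative, reaction energy is said only for differences above 1.0 kcal/mol; the same structures, optimised at B3LYP-D3(BJ)/def2-SVP, are used for both kinds of energy, and the harmonic frequencies come from that level; zero-point correction means adding, for each molecule, the energy that its harmonic vibrations keep at absolute zero.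

The 3,5-difluorophenyl member's reaction energy in electronic energy amounts to -7.9 kcal/mol, the dimethoxymethyl member's to 0.8 kcal/mol: the 3,5-difluorophenyl member is lower in reaction energy by 8.7 kcal/mol.

Taken in the zero-point-corrected energy, the reaction energy is -7.4 kcal/mol in the 3,5-difluorophenyl member's case and 0.5 kcal/mol in the dimethoxymethyl member's; the two differ by 7.9 kcal/mol, with the 3,5-difluorophenyl member the lower.

On paper, the dimethoxymethyl member's reaction forwards and the 3,5-difluorophenyl member's backwards add up to an exchange, whose energy is the dimethoxymethyl member's reaction energy less the 3,5-difluorophenyl member's.

On going from electronic energy to the zero-point-corrected energy the reaction energy of the 3,5-difluorophenyl member shifts by +0.5 kcal/mol, the one of the dimethoxymethyl member by -0.3 kcal/mol; that takes the difference from +8.7 kcal/mol to +7.9 kcal/mol: a change of 0.8 kcal/mol.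

In this class, where 242 pairs of 215 reactions are counted, by size, reaction energies shift by 0.3 kcal/mol in the median and differences change by 0.2 kcal/mol; eight in ten differences change by no more than 0.4 kcal/mol; 153 pairs can be ranked in electronic energy, and in the zero-point-corrected energy the ranking is unchanged in 145, reversed in none and lost, as too close, in 8; this pair was itself counted.

If a further pair from the class is to be judged, the difference in electronic energy serves as the estimate in the zero-point-corrected energy, to within 0.4 kcal/mol eight times out of ten; of the 153 ranked pairs the ranking survives in 145; one reaction energy alone shifts by 0.3 kcal/mol in the median, more than the 0.2 kcal/mol of a difference but short of double; whether the harmonic treatment is right in itself, these counts do not say.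

This pair: a change of 0.8 kcal/mol in the difference, outside the 0.4 kcal/mol that covers eight pairs in ten; in electronic energy as in the zero-point-corrected energy, the lower reaction energy belongs to the 3,5-difluorophenyl member.

How often such an estimate holds was counted on some computed cases of the class; for further cases it may hold less often.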